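Bonds to make and break come straight off the drawing: `FC(F)(F)/[C:8](=[CH:5]\CCCC[CH:1]=[CH2:9])[CH:7]=[CH2:4]>>FC(F)(F)[C:8]1=[CH:7][CH2:4][CH2:9][C@H:1]2CCCC[C@H:5]21`. As drawn, from left to right, this step is an intramolecular Diels-Alder reaction. C5-C1 and C4-C9 are the two bonds that form, and both are new on the product side. No atom leaves the molecule. C5-C8, C7-C4 and C1-C9 are double bonds in the reactant, and each drops to a single bond. C8-C7 rises to a double bond. The reactant, `[CH2:9]=[CH:1]CCCC/[CH:5]=[C:8](/[CH:7]=[CH2:4])C(F)(F)F`, is a single open chain with three carbon-carbon double bonds. Two of them are conjugated, joined through C7-C8, and the third sits at the far end of the chain. Four methylene groups link C5 to C1. The product, `FC(F)(F)[C:8]1=[CH:7][CH2:4][CH2:9][C@H:1]2CCCC[C@@H:5]12`, has two six-membered rings that share the C1-C5 bond. One ring is made of C5, C8, C7, C4, C9 and C1 and holds the one remaining double bond. The other is made of C1, C5 and the four methylene groups. At the reacting atoms, C8 carries the trifluoromethyl group, while C7, C5 and C1 carry one hydrogen each. C4 and C9 are methylene ends in the reactant and neighbouring ring methylene groups in the product.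

Both levels are run on one set of geometries, from B3LYP-D3(BJ)/def2-SVP; each reaction energy is taken between the reactant and the product, each at its lowest located minimum; all energies are electronic energies in the gas phase. For this step the calculation gives a reaction energy of -41.9 kcal/mol at B3LYP/def2-SVP and of -47.3 kcal/mol at B3LYP-D3(BJ)/def2-SVP; the shift is -5.4 kcal/mol. For this class (360 counted steps), the shift has a median of -5.7 kcal/mol, eight of ten from -7.7 kcal/mol to -2.5 kcal/mol; this step, one of those counted, lies inside that span. Given a further step of the class, take 5.7 kcal/mol off its reaction energy at B3LYP/def2-SVP to estimate the one at B3LYP-D3(BJ)/def2-SVP, give or take 3.2 kcal/mol, as far as that span reaches from the median; the margin is on the shift between the two levels alone, not on how accurate either level is. Worked on this step, -41.9 kcal/mol less 5.7 kcal/mol makes -47.6 kcal/mol; at B3LYP-D3(BJ)/def2-SVP the calculation gives -47.3 kcal/mol, 0.3 kcal/mol away, inside the margin.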